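Let us start with what stands on the board. The reactant is `[H]/N=C(\C)CC(O)O`, with labels `[H]/[N:6]=[C:7](\C)[CH2:3][CH:4](O)[OH:2]`. N6 is an imine nitrogen, doubly bonded to C7, and it carries one hydrogen. C7 also carries a methyl group and the methylene carbon C3. C3 is joined to C4, and C4 bears two hydroxyl groups and one hydrogen. One of those hydroxyl groups is O2 with H2 on it. The products are `O=CO` and `C=C(C)N`.

Which bonds must change? N6-H2 forms. H2-O2 breaks. C3-C4 breaks. C4-O2 rises to a double bond, C7-C3 rises to a double bond, and C7-N6 drops to a single bond. Counting round N6, C7, C3, C4, O2 and H2, we find that the reacting atoms make a ring of six.

Before we look at any number, let us hear a forecaster who saw only these drawings. The forecaster reasoned that the hydrogen moves between two heteroatoms and that the imine nitrogen is basic and close by. It therefore expected the hydrogen transfer to run ahead of the carbon-carbon cleavage. The forecaster mistook the carbon-carbon bond for the stiffest in the cycle (the imine double bond and the oxygen-hydrogen bond are both stiffer), and so thought that it should be only partly stretched at the top. It still expected a single event with one smooth descent, and no intermediate should appear on the way. With the hydrogen in flight and the carbon-carbon bond partly gone, the transition state should be central, the forecaster judged. On the height, the forecaster argued that breaking a carbon-carbon sigma bond should be costly, while the polar hydrogen transfer and the new carbonyl group should ease the cost.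

Now we walk the path. Two conventions come with us: unless something else is named, an energy here is an electronic energy at B3LYP-D3(BJ)/def2-SVP in the gas phase, and a barrier is counted from the minimum at the reactant end of the path. Also, the bond orders are of Wiberg's kind, in the IAO basis and the charges are IAO charges.

At the top of the profile we want to see where H2 stands between O2 and N6, and how C3-C4 is doing. The calculation gives us that point: 37% into the stretch of the path in which the bonds change, the electronic energy at B3LYP-D3(BJ)/def2-SVP in the gas phase stands at 25.4 kcal/mol above the minimum at the reactant end of the path; N6-H2 is 1.10 Å long (bond order 0.67), H2-O2 is 1.49 Å long (0.22), C3-C4 is 1.85 Å long (0.59). On the place of the transition state: the blind forecast that the transition state would be central does not hold: judged by how far the bond changes have come, the transition state is late.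

How high is the climb? The calculation gives a 25.4 kcal/mol barrier in electronic energy above the minimum at the reactant end of the path at B3LYP-D3(BJ)/def2-SVP in the gas phase. On the same geometries it gives a 30.1 kcal/mol barrier in electronic energy above the minimum at the reactant end of the path at ωB97M-V/def2-TZVP//B3LYP-D3(BJ)/def2-SVP in the gas phase. On the height: the blind forecast of 33.0 kcal/mol for the barrier in electronic energy above the minimum at the reactant end of the path at B3LYP-D3(BJ)/def2-SVP in the gas phase came out 7.6 kcal/mol too high.

Next we ask about the sequence of the hydrogen transfer and the cleavage. From the calculation, N6-H2 is half changed at 27% of the stretch of the path in which the bonds change, and C3-C4 is half changed at 44% of that stretch. On the sequence: the blind forecast that N6-H2 would change before C3-C4 along the path holds: along the path N6-H2 changes before C3-C4.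

Does anything interrupt the way to the products? On the shape of the path: the forecast that the path would run in one stage holds: the path runs in one stage.

What remains is the product end, where we look at the distance between the two fragments and at H2 on its nitrogen. According to the calculation, 98% into the stretch of the path in which the bonds change, the electronic energy at B3LYP-D3(BJ)/def2-SVP in the gas phase stands at 10.2 kcal/mol above the minimum at the reactant end of the path; N6-H2 is 1.02 Å long (bond order 0.87), H2-O2 is 1.98 Å long (0.04), C3-C4 is 2.52 Å long (0.08).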